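We have two bonds to make and two to break on the way through `FC(F)[c:2]1nc[cH:8][n:4][n:5]1.COc1ccc([C:1]#[CH:7])cc1>>COc1ccc(-[c:1]2[cH:8]cn[c:2](C(F)F)[cH:7]2)cc1.[N:4]#[N:5]`: C2-C7 forms and C8-C1 forms, while C2-N5 breaks and N4-C8 breaks. Let us read the partners off the board. The six-membered ring of `FC(F)[c:2]1nc[cH:8][n:4][n:5]1` carries the difluoromethyl group on C2 and a hydrogen on C8, and it holds N4 and N5 side by side between those two carbons. The alkyne `[CH:7]#[C:1]c1ccc(OC)cc1` offers C1, which bears the methoxyphenyl group, and C7, which bears a hydrogen. So C7 has to reach C2, and C1 has to reach C8. Then N4 and N5 leave as `N#N`, and the four carbons C1, C7, C2 and C8 end up in the new six-membered ring of `COc1ccc(-c2ccnc(C(F)F)c2)cc1`.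

As drawn, from left to right, this step is a Diels-Alder reaction of a triazine or pyridazine with an alkyne in which dinitrogen leaves in the same kinetic step. From the saddle point the path followed at this level leads down to the aromatic ring and dinitrogen and passes the bicyclic adduct's geometry without stopping at a minimum.

We optimise the saddle point and the minima on both sides at B3LYP-D3(BJ)/def2-SVP in the gas phase, and every other level we write down is a single point on those geometries. Three questions go on the board. How high is the barrier at the level of the geometry? What does each of the other levels give for this saddle point? And how far does each value stand from the one we start with?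

For the numbers ahead, the level is B3LYP-D3(BJ)/def2-SVP in the gas phase, the energies are given in electronic energy and a barrier is counted from the separated molecules, unless something else is named. Our starting value is a 15.9 kcal/mol barrier in electronic energy above the separated molecules at B3LYP-D3(BJ)/def2-SVP in the gas phase. Now the other levels, one functional after another and one basis set after another. The list opens with a 25.3 kcal/mol barrier in electronic energy above the separated molecules at B3LYP/def2-SVP//B3LYP-D3(BJ)/def2-SVP in the gas phase. Beneath it we write a 20.1 kcal/mol barrier in electronic energy above the separated molecules at B3LYP-D3(BJ)/def2-TZVP//B3LYP-D3(BJ)/def2-SVP in the gas phase. The next line carries a 16.7 kcal/mol barrier in electronic energy above the separated molecules at M06-2X/6-31G(d)//B3LYP-D3(BJ)/def2-SVP in the gas phase. Then comes a 22.0 kcal/mol barrier in electronic energy above the separated molecules at ωB97X-D/6-311+G(d,p)//B3LYP-D3(BJ)/def2-SVP in the gas phase. The list closes with a 23.8 kcal/mol barrier in electronic energy above the separated molecules at ωB97X-D/def2-TZVP//B3LYP-D3(BJ)/def2-SVP in the gas phase.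

What about the two ends of the step? We begin this second list with a -101.9 kcal/mol reaction energy in electronic energy between the separate, relaxed molecules of the two sides at B3LYP-D3(BJ)/def2-SVP in the gas phase and a -98.0 kcal/mol reaction energy in electronic energy between the separate, relaxed molecules of the two sides at B3LYP/def2-SVP//B3LYP-D3(BJ)/def2-SVP in the gas phase. The next two lines hold a -101.3 kcal/mol reaction energy in electronic energy between the separate, relaxed molecules of the two sides at B3LYP-D3(BJ)/def2-TZVP//B3LYP-D3(BJ)/def2-SVP in the gas phase and a -103.9 kcal/mol reaction energy in electronic energy between the separate, relaxed molecules of the two sides at M06-2X/6-31G(d)//B3LYP-D3(BJ)/def2-SVP in the gas phase. The last two hold a -103.8 kcal/mol reaction energy in electronic energy between the separate, relaxed molecules of the two sides at ωB97X-D/6-311+G(d,p)//B3LYP-D3(BJ)/def2-SVP in the gas phase and a -103.4 kcal/mol reaction energy in electronic energy between the separate, relaxed molecules of the two sides at ωB97X-D/def2-TZVP//B3LYP-D3(BJ)/def2-SVP in the gas phase.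

Now we go back to the barrier and set each level against the level of the geometry, in the same order. From B3LYP-D3(BJ)/def2-SVP to B3LYP/def2-SVP//B3LYP-D3(BJ)/def2-SVP the barrier, counted from the separated molecules, rises by 9.4 kcal/mol; both barriers are in electronic energy in the gas phase. On the next line, from B3LYP-D3(BJ)/def2-SVP to B3LYP-D3(BJ)/def2-TZVP//B3LYP-D3(BJ)/def2-SVP the barrier, counted from the separated molecules, rises by 4.2 kcal/mol; both barriers are in electronic energy in the gas phase. Moving down the board, from B3LYP-D3(BJ)/def2-SVP to M06-2X/6-31G(d)//B3LYP-D3(BJ)/def2-SVP the barrier, counted from the separated molecules, moves by 0.8 kcal/mol: the two values count as about the same; both barriers are in electronic energy in the gas phase. The next line reads across in the same way: from B3LYP-D3(BJ)/def2-SVP to ωB97X-D/6-311+G(d,p)//B3LYP-D3(BJ)/def2-SVP the barrier, counted from the separated molecules, rises by 6.1 kcal/mol; both barriers are in electronic energy in the gas phase. And for the final entry, from B3LYP-D3(BJ)/def2-SVP to ωB97X-D/def2-TZVP//B3LYP-D3(BJ)/def2-SVP the barrier, counted from the separated molecules, rises by 7.9 kcal/mol; both barriers are in electronic energy in the gas phase.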